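Look at the reacting atoms in `[CH:2]#[N+:8][S-:1].CC[C:9]#[C:6]C(=O)OC>>CC[c:9]1[s:1][n:8][cH:2][c:6]1C(=O)OC`. C2 carries a single hydrogen, N8 holds the formal plus charge and S1 holds the formal minus charge. On the alkyne, C6 bears the ester group and C9 bears the ethyl group. What has to happen? C2-C6 forms and S1-C9 forms. The product `CCc1sncc1C(=O)OC` holds a five-membered ring. The step drawn here, read from left to right, is a 1,3-dipolar cycloaddition of a nitrile sulfide to an alkyne.

What would you forecast from these structures alone? The forecaster reasoned that the ester group would pull electron density out of the alkyne. It reasoned that the unsubstituted dipole and the activated alkyne would have a small orbital gap. That gap should ease the climb, while bending the dipole and distorting the alkyne should add to it. And the energy released? The forecaster argued that a weak carbon-sulfur multiple bond would leave the nitrile sulfide high in energy, but was mistaken about that bond, as the dipole's sulfur is bonded only to nitrogen. It reasoned that two pi bonds would be traded for two sigma bonds. The forecaster reasoned that the product ring would be aromatic with the ester group conjugated to it. All of this, in the forecaster's view, should make the step release energy.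

How high is the climb in the calculation? Energies are given in electronic energy at ωB97M-V/def2-TZVP//B3LYP-D3(BJ)/def2-SVP in the gas phase, unless something else is named, and a barrier is counted from the separated molecules. The saddle point has a barrier in electronic energy above the separated molecules at ωB97M-V/def2-TZVP//B3LYP-D3(BJ)/def2-SVP in the gas phase that comes to 8.4 kcal/mol. The blind forecast of 9.0 kcal/mol for the barrier in electronic energy above the separated molecules at ωB97M-V/def2-TZVP//B3LYP-D3(BJ)/def2-SVP in the gas phase lies 0.6 kcal/mol over the calculated value and counts as a hit.

What happens when you leave the bare electronic energy? Put in the zero-point energy and you reach a barrier in electronic energy with zero-point energy above the separated molecules at ωB97M-V/def2-TZVP//B3LYP-D3(BJ)/def2-SVP in the gas phase that comes to 9.3 kcal/mol. Going from electronic energy to electronic energy with zero-point energy at B3LYP-D3(BJ)/def2-SVP in the gas phase moves the barrier, counted from the separated molecules, by 0.9 kcal/mol, which counts as about the same.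

The enthalpy of activation is the heat content of the saddle point minus that of the separated molecules, with zero-point and thermal vibrational energy included. For this step the calculation has a barrier in enthalpy above the separated molecules at ωB97M-V/def2-TZVP//B3LYP-D3(BJ)/def2-SVP in the gas phase that comes to 8.7 kcal/mol. Going from electronic energy to enthalpy at B3LYP-D3(BJ)/def2-SVP in the gas phase moves the barrier, counted from the separated molecules, by 0.3 kcal/mol, which counts as about the same.

Turn to free energy with harmonic vibrations and you find a barrier in free energy (harmonic, 1 atm) above the separated molecules at ωB97M-V/def2-TZVP//B3LYP-D3(BJ)/def2-SVP in the gas phase that comes to 21.1 kcal/mol. Going from electronic energy to free energy (harmonic, 1 atm) at B3LYP-D3(BJ)/def2-SVP in the gas phase raises the barrier, counted from the separated molecules, by 12.7 kcal/mol. What about the low modes? Treated after Grimme, they give a barrier in free energy (low modes after Grimme, 1 atm) above the separated molecules at ωB97M-V/def2-TZVP//B3LYP-D3(BJ)/def2-SVP in the gas phase that comes to 21.1 kcal/mol. And the standard state? The molar harmonic treatment brings a barrier in free energy (harmonic, 1 M) above the separated molecules at ωB97M-V/def2-TZVP//B3LYP-D3(BJ)/def2-SVP in the gas phase that comes to 19.2 kcal/mol. With the low modes after Grimme, the molar standard state brings a barrier in free energy (low modes after Grimme, 1 M) above the separated molecules at ωB97M-V/def2-TZVP//B3LYP-D3(BJ)/def2-SVP in the gas phase that comes to 19.2 kcal/mol. Going from electronic energy to free energy (low modes after Grimme, 1 M) at B3LYP-D3(BJ)/def2-SVP in the gas phase raises the barrier, counted from the separated molecules, by 10.7 kcal/mol.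

Now keep the geometries and change the level. On the geometries optimised at B3LYP-D3(BJ)/def2-SVP, the saddle point's and those of the minima on both sides, the barrier in electronic energy above the separated molecules in the gas phase comes to 4.1 kcal/mol at B3LYP-D3(BJ)/def2-SVP, 10.7 kcal/mol at B3LYP/6-31G(d), 3.9 kcal/mol at B3LYP-D3(BJ)/6-31G(d), 7.4 kcal/mol at M06-2X/6-31G(d) and 8.4 kcal/mol at ωB97M-V/def2-TZVP. How far does each one move the barrier? To begin with, going from B3LYP-D3(BJ)/def2-SVP to B3LYP/6-31G(d)//B3LYP-D3(BJ)/def2-SVP, in electronic energy in the gas phase, raises the barrier, counted from the separated molecules, by 6.6 kcal/mol. Next, going from B3LYP-D3(BJ)/def2-SVP to B3LYP-D3(BJ)/6-31G(d)//B3LYP-D3(BJ)/def2-SVP, in electronic energy in the gas phase, moves the barrier, counted from the separated molecules, by 0.2 kcal/mol, which counts as about the same. Then, going from B3LYP-D3(BJ)/def2-SVP to M06-2X/6-31G(d)//B3LYP-D3(BJ)/def2-SVP, in electronic energy in the gas phase, raises the barrier, counted from the separated molecules, by 3.3 kcal/mol.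

Where does the step lead? It ends at a reaction energy of -87.1 kcal/mol in electronic energy between the minima at the two ends of the path at ωB97M-V/def2-TZVP//B3LYP-D3(BJ)/def2-SVP in the gas phase. The geometry's own level brings a reaction energy of -79.2 kcal/mol in electronic energy between the minima at the two ends of the path at B3LYP-D3(BJ)/def2-SVP in the gas phase. The separate molecules give a reaction energy of -94.6 kcal/mol in electronic energy between the separate, relaxed molecules of the two sides at ωB97M-V/def2-TZVP//B3LYP-D3(BJ)/def2-SVP in the gas phase. On that quantity, the blind forecast of -72.0 kcal/mol for the reaction energy in electronic energy between the separate, relaxed molecules of the two sides at ωB97M-V/def2-TZVP//B3LYP-D3(BJ)/def2-SVP in the gas phase lies 22.6 kcal/mol over the calculated value.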